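The bonds that have to be made and broken are read off the labelled reaction `C[NH:7][NH:5][CH:3](O)[CH2:9]C>>C/[N:7]=[NH+:5]\[CH-:3]O.C[CH3:9]`. The class of this step gathers steps that start from one molecule, drawn from a public data set and recomputed at one level, in each of which, as here, a carbon-hydrogen bond forms, a carbon-carbon bond breaks, a hydrogen-nitrogen bond breaks and a nitrogen-nitrogen single bond becomes a double bond. Membership goes by the changing bonds and by which of them share an atom, not by what else the molecule bears; the largest member has 10 non-hydrogen atoms. On the drawing, C9-H7 forms, while C3-C9 and N7-H7 break. H7 is the atom shared by C9-H7 and N7-H7, and C9 is the atom shared by C9-H7 and C3-C9. The reactant is a single open-chain molecule with no formal charges, a hydrazine with one substituent on each nitrogen. N7 bears a methyl group, H7 and N5. N5 bears one hydrogen and C3. C3 bears a hydroxyl group, one hydrogen and C9. C9 is a methylene carbon that carries the terminal methyl group of the chain. Breaking C3-C9 divides this chain, and the one reactant molecule gives two product molecules. The smaller product is ethane, in which C9 now bears the former H7. The other product has five non-hydrogen atoms. Its new features are the double bond joining N7 and N5, a positive formal charge on N5 and a negative formal charge on C3. N7 now bears no hydrogen.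
B3LYP-D3(BJ)/def2-SVP, gas phase, for energies, geometries and harmonic frequencies alike; in this class one molecule passes through the saddle point, and both barriers count from the minimum at the reactant end of the path. To the electronic barrier is added the change in zero-point energy, the energy that a molecule's vibrations keep even at absolute zero. This step's barrier is 63.1 kcal/mol in electronic energy and 57.9 kcal/mol with zero-point energy: a correction of -5.2 kcal/mol. -5.3 kcal/mol is the median correction over 51 of the class's steps, and -6.0 kcal/mol to -4.7 kcal/mol holds four in five of them; the step told here lies inside that range. For a further step of the class: its electronic barrier less 5.3 kcal/mol, margin 0.7 kcal/mol: enough in at least four of five counted steps. What the median correction gives here, 57.8 kcal/mol, misses the computed 57.9 kcal/mol by 0.1 kcal/mol: inside the margin. With the geometries unchanged, a better level, ωB97M-V/def2-TZVP, gives this step an electronic barrier of 70.8 kcal/mol.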